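The bonds to be made and broken stand in the drawing `C=C/[CH:6]=[CH:3]\[CH:9]=[CH:4]/[CH2:2]C1OCCO1>>C=C[CH2:6]/[CH:3]=[CH:9]\[CH:4]=[CH:2]\C1OCCO1`: H2-C6 forms and H2-C2 breaks. As drawn, from left to right, this step is a [1,5]-sigmatropic hydrogen shift. The hydrogen H2 leaves C2, the carbon that bears the ring with two oxygens, and arrives at C6, the carbon that bears the vinyl group. Along the chain between these two carbons the drawn bonds swap: C3-C6 drops to a single bond, C4-C9 drops to a single bond, C2-C4 rises to a double bond and C9-C3 rises to a double bond. The vinyl group and the ring are drawn alike on both sides.

How high does the saddle point of this shift lie? From where is that height counted, and how far does the number move when the method or the surrounding medium changes?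

For what follows, the level is ωB97M-V/def2-TZVP//B3LYP-D3(BJ)/def2-SVP in the gas phase, the energies are given in electronic energy and a barrier is counted from the reactant at its lowest located minimum, unless something else is named. The calculation places the saddle point at a barrier that comes to 43.1 kcal/mol in electronic energy above the reactant at its lowest located minimum at ωB97M-V/def2-TZVP//B3LYP-D3(BJ)/def2-SVP in the gas phase. The path through this saddle point, though, starts at a minimum of its own. The same saddle point carries a barrier that comes to 36.7 kcal/mol in electronic energy above the minimum at the reactant end of the path at ωB97M-V/def2-TZVP//B3LYP-D3(BJ)/def2-SVP in the gas phase.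

Now the method changes while the structures stay. On the geometries optimised at B3LYP-D3(BJ)/def2-SVP, the saddle point's and those of the minima on both sides, the barrier in electronic energy above the reactant at its lowest located minimum in the gas phase comes to 41.4 kcal/mol at B3LYP-D3(BJ)/def2-SVP, 43.8 kcal/mol at M06-2X/def2-TZVP, 42.0 kcal/mol at ωB97X-D/def2-SVP and 43.1 kcal/mol at ωB97M-V/def2-TZVP. Each of these values can be set beside the one from the method that produced the structures. In the first comparison, going from B3LYP-D3(BJ)/def2-SVP to M06-2X/def2-TZVP//B3LYP-D3(BJ)/def2-SVP, in electronic energy in the gas phase, raises the barrier, counted from the reactant at its lowest located minimum, by 2.4 kcal/mol. In the second comparison, going from B3LYP-D3(BJ)/def2-SVP to ωB97X-D/def2-SVP//B3LYP-D3(BJ)/def2-SVP, in electronic energy in the gas phase, moves the barrier, counted from the reactant at its lowest located minimum, by 0.6 kcal/mol: the two values count as about the same.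

Last comes the surrounding medium, in two models for each of two solvents. At B3LYP-D3(BJ)/def2-SVP, in electronic energy, a conductor-like polarizable continuum model of acetonitrile in place of the gas phase moves the barrier, counted from the reactant at its lowest located minimum, by 0.2 kcal/mol: the two values count as about the same. With the second model of that solvent, at B3LYP-D3(BJ)/def2-SVP, in electronic energy, the SMD (solvation model based on density) continuum model of acetonitrile in place of the gas phase moves the barrier, counted from the reactant at its lowest located minimum, by 0.3 kcal/mol: the two values count as about the same. The other solvent enters through two models of its own. With the first, at B3LYP-D3(BJ)/def2-SVP, in electronic energy, a conductor-like polarizable continuum model of toluene in place of the gas phase moves the barrier, counted from the reactant at its lowest located minimum, by 0.1 kcal/mol: the two values count as about the same. With the second, at B3LYP-D3(BJ)/def2-SVP, in electronic energy, the SMD (solvation model based on density) continuum model of toluene in place of the gas phase moves the barrier, counted from the reactant at its lowest located minimum, by 0.1 kcal/mol: the two values count as about the same.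

Where does the step lead? The calculation assigns it a reaction energy that comes to 1.7 kcal/mol in electronic energy between the minima at the two ends of the path at B3LYP-D3(BJ)/def2-SVP in the gas phase. It also assigns a reaction energy that comes to 0.2 kcal/mol in electronic energy between the minima at the two ends of the path at ωB97M-V/def2-TZVP//B3LYP-D3(BJ)/def2-SVP in the gas phase.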